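What does the top of the path look like, and what does it cost, on the way across this drawing: `C[C@H:8]1[C:3](=O)[CH:1]=[C:2]1[N+](=O)[O-]>>C/[CH:8]=[C:2](/[N+](=O)[O-])[CH:1]=[C:3]=O`? Start on the left. C8, C3, C1 and C2 make a four-membered ring. C3 carries the carbonyl oxygen, C1-C2 is the ring's double bond, C2 carries the nitro group, and C8 carries a methyl group and one hydrogen. Now the right side: the ring is gone, and you have an open chain. In the drawing C3-C8 breaks, and that is the one bond lost. C3-C1 rises to a double bond, C2-C8 rises to a double bond, and C1-C2 drops to a single bond.

The step drawn here, read from left to right, is an electrocyclic ring opening of a cyclobutenone to a vinylketene.

So ask yourself how far each of these bonds has got at the saddle point. By bond order is meant the Wiberg bond order in the IAO basis, by charge the IAO charge, at B3LYP-D3(BJ)/def2-SVP. Take the breaking bond. How long is it? The optimised structures have C3-C8 at 1.57 Å at the reactant end of the path and C3-C8 at 2.07 Å at the transition state. And its bond order? You read a C3-C8 bond order of 0.44, and C3-C8 has covered 55% of the way to its product bond order. What about the bonds that change order on the way? The saddle point has a C3-C1 bond order of 1.29 and a C2-C8 bond order of 1.28, and the ring's drawn double bond shows a C1-C2 bond order of 1.42. Does charge collect at either end of the breaking bond? Here you find a charge of 0.38 e on C3 at the reactant end of the path and a charge of 0.40 e on C3 at the transition state. The other end has a charge of -0.15 e on C8 at the reactant end of the path and a charge of -0.18 e on C8 at the transition state.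

Where between the two ends does this structure stand? This is a central transition state. How many stages does the path have? The path runs in one stage.

Now for the cost. Here the level is ωB97X-D/def2-TZVP//B3LYP-D3(BJ)/def2-SVP in the gas phase, energies are told in electronic energy and a barrier is measured from the minimum at the reactant end of the path, save where something else is named. The climb comes out as a 29.3 kcal/mol barrier at ωB97X-D/def2-TZVP//B3LYP-D3(BJ)/def2-SVP in the gas phase, in electronic energy, above the minimum at the reactant end of the path. What happens when you surround the molecule with a continuum? Going from the gas phase to the SMD (solvation model based on density) continuum model of acetonitrile at B3LYP-D3(BJ)/def2-SVP, in electronic energy, raises the barrier, counted from the reactant at its lowest located minimum, by 1.8 kcal/mol. Going from the gas phase to the SMD (solvation model based on density) continuum model of toluene at B3LYP-D3(BJ)/def2-SVP, in electronic energy, raises the barrier, counted from the reactant at its lowest located minimum, by 1.2 kcal/mol. And where does the step end? It ends with a reaction energy of -7.2 kcal/mol at ωB97X-D/def2-TZVP//B3LYP-D3(BJ)/def2-SVP in the gas phase, in electronic energy, between the minima at the two ends of the path.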